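`[CH:3]#[N+:4][NH-:9].c1cc(C[C:1]#[CH:5])co1`

Two bonds have to be made, C3-C5 and N9-C1, in this step: `[CH:3]#[N+:4][NH-:9].c1cc(C[C:1]#[CH:5])co1>>c1cc(C[c:1]2[nH:9][n:4][cH:3][cH:5]2)co1`. Nothing is drawn as breaking. The links C3-N4, N4-N9 and C5-C1 stay between the same atoms. C3, N4, N9, C1 and C5 make a ring of five atoms in the product, and C1 carries the methylene group with the furan ring.

As drawn, from left to right, this step is a 1,3-dipolar cycloaddition of a nitrile imine to an alkyne.

Now let us ask what we mean when we say "the barrier" of this step. Which kind of energy are we quoting? How far does the number move when we change that kind? And where does it go with another level of theory, or with another medium?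

We need a convention before we write anything down. What follows is electronic energy at ωB97M-V/def2-TZVP on geometries from B3LYP-D3(BJ)/def2-SVP in the gas phase, with each barrier counted from the separated molecules, wherever nothing else is named. On that footing, the saddle point stands at a barrier of 9.0 kcal/mol above the separated molecules, in electronic energy at ωB97M-V/def2-TZVP//B3LYP-D3(BJ)/def2-SVP in the gas phase.

Let us climb the ladder of energy kinds, one rung at a time. The first rung is a barrier of 9.9 kcal/mol above the separated molecules, in electronic energy with zero-point energy at ωB97M-V/def2-TZVP//B3LYP-D3(BJ)/def2-SVP in the gas phase. Next on the board goes a barrier of 9.5 kcal/mol above the separated molecules, in enthalpy at ωB97M-V/def2-TZVP//B3LYP-D3(BJ)/def2-SVP in the gas phase. The free energy then enters as a barrier of 20.9 kcal/mol above the separated molecules, in free energy (harmonic, 1 atm) at ωB97M-V/def2-TZVP//B3LYP-D3(BJ)/def2-SVP in the gas phase. Changing the treatment of the low modes, we reach a barrier of 21.5 kcal/mol above the separated molecules, in free energy (low modes after Grimme, 1 atm) at ωB97M-V/def2-TZVP//B3LYP-D3(BJ)/def2-SVP in the gas phase.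

That leaves the standard state. A standard state fixes the concentration of each dissolved species to which a free energy refers. With harmonic modes, the new reference gives a barrier of 19.0 kcal/mol above the separated molecules, in free energy (harmonic, 1 M) at ωB97M-V/def2-TZVP//B3LYP-D3(BJ)/def2-SVP in the gas phase. With the low modes treated as before, we write a barrier of 19.7 kcal/mol above the separated molecules, in free energy (low modes after Grimme, 1 M) at ωB97M-V/def2-TZVP//B3LYP-D3(BJ)/def2-SVP in the gas phase.

Now we go back to the bare electronic energy and vary the level. Keeping the structures of the saddle point and of the minima on both sides as B3LYP-D3(BJ)/def2-SVP gave them, the barrier in electronic energy above the separated molecules in the gas phase is 5.9 kcal/mol at B3LYP-D3(BJ)/def2-SVP, 4.5 kcal/mol at B3LYP-D3(BJ)/6-31G(d), 5.4 kcal/mol at PBE0-D3(BJ)/def2-SVP, 10.7 kcal/mol at ωB97X-D/def2-TZVP and 9.0 kcal/mol at ωB97M-V/def2-TZVP. Let us take these one by one against the level of the geometries. For the smaller basis set, in electronic energy in the gas phase, the change from B3LYP-D3(BJ)/def2-SVP to B3LYP-D3(BJ)/6-31G(d)//B3LYP-D3(BJ)/def2-SVP lowers the barrier, counted from the separated molecules, by 1.4 kcal/mol. For the other hybrid functional, in electronic energy in the gas phase, the change from B3LYP-D3(BJ)/def2-SVP to PBE0-D3(BJ)/def2-SVP//B3LYP-D3(BJ)/def2-SVP moves the barrier, counted from the separated molecules, by 0.5 kcal/mol: the two values count as about the same. For the range-separated functional, in electronic energy in the gas phase, the change from B3LYP-D3(BJ)/def2-SVP to ωB97X-D/def2-TZVP//B3LYP-D3(BJ)/def2-SVP raises the barrier, counted from the separated molecules, by 4.8 kcal/mol.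

The medium comes last, with four continuum treatments to go through. In the calculation, going from the gas phase to a conductor-like polarizable continuum model of acetonitrile at B3LYP-D3(BJ)/def2-SVP, in electronic energy, raises the barrier, counted from the separated molecules, by 2.5 kcal/mol. With the second model of that solvent, going from the gas phase to the SMD (solvation model based on density) continuum model of acetonitrile at B3LYP-D3(BJ)/def2-SVP, in electronic energy, raises the barrier, counted from the separated molecules, by 1.5 kcal/mol. Turning to the other solvent, going from the gas phase to a conductor-like polarizable continuum model of toluene at B3LYP-D3(BJ)/def2-SVP, in electronic energy, raises the barrier, counted from the separated molecules, by 1.4 kcal/mol. Its second model completes the set: going from the gas phase to the SMD (solvation model based on density) continuum model of toluene at B3LYP-D3(BJ)/def2-SVP, in electronic energy, moves the barrier, counted from the separated molecules, by 0.5 kcal/mol: the two values count as about the same.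

Where does the step lead? The path ends with a reaction energy of -103.9 kcal/mol between the minima at the two ends of the path, in electronic energy at B3LYP-D3(BJ)/def2-SVP in the gas phase. The same path shows a reaction energy of -107.1 kcal/mol between the minima at the two ends of the path, in electronic energy at ωB97M-V/def2-TZVP//B3LYP-D3(BJ)/def2-SVP in the gas phase.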